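Student: If somebody sees only the drawn structures of this step, how close can a forecast of its transition state come to the calculation?

Let us begin with what the forecaster could see. It had the reactant `C[O:2][C:1](C)(C)[CH:8](C)N` and the product `C[O:2][C:8](C)(N)[CH:1](C)C`, the list of the bonds that change, and the level and medium at which the answer would be judged. It saw no energy, no distance and no bond order from the calculation. What anyone can read off the drawing is this. C1 and C8 are neighbours. C1 carries the methoxy oxygen O2 and two methyl groups. C8 carries H8, one methyl group and the amino group. In the product the two migrating groups have swapped carbons. C1-O2 breaks and C8-O2 forms, while C8-H8 breaks and C1-H8 forms. The reacting atoms C1, O2, C8 and H8 make a ring of four atoms at the transition state.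

From this the forecaster reasoned that hydrogen and oxygen would both bridge the two carbons in one transition state. It reasoned that new partial bonds would have to form while the old ones are still largely intact, so that the orbital overlap should be poor and the barrier intrinsically high. The forecaster thought the amino group on C8 could donate its lone pair toward a developing electron deficiency there, which should ease the loosening of the bond to the hydrogen. It thought that C1 would tolerate the transient loss of its oxygen as a tertiary centre. Mild donors of this sort, the forecaster argued, could not make a four-centre exchange easy. For the geometry, the forecaster expected the hydrogen bridge to be rather advanced, since hydrogen was thought to bridge well. The oxygen was expected to bridge later, so its new bond should still be long. With a product expected to lie somewhat below the reactant and both new bonds pictured as roughly midway, the forecaster judged that the transition state would be central.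

Now to the optimised saddle point, starting with the hydrogen. It has a single imaginary frequency of 1154i cm-1, and C1-H8 makes up 65% of the stretching of the four forming and breaking bonds in the imaginary mode. The new bond to hydrogen appears as C1-H8 measuring 1.46 Å at the transition state, against C1-H8 measuring 1.10 Å at the product end of the path. On this distance, the blind forecast of 1.35 Å for C1-H8 at the transition state is 0.11 Å shorter than the calculated value and counts as a hit.

The oxygen comes next. The old bond is found as C1-O2 measuring 2.17 Å, and the new one as C8-O2 measuring 2.43 Å. The forecast of 2.00 Å for C8-O2 is 0.43 Å shorter than the calculated value.

How far has each bond come? A convention is needed here: the bond orders are of Wiberg's kind, in the IAO basis and the charges are IAO charges, at B3LYP-D3(BJ)/def2-SVP. For the two bonds to oxygen, C1-O2 has made 79% of its change in bond order at the transition state, whereas C8-O2 has made 6% of its change in bond order. For the two bonds to hydrogen, C8-H8 has made 64% of its change in bond order, and C1-H8 has made 43% of its change in bond order. Both old bonds are thus further broken than the forecaster expected when it pictured them as still largely intact while the new ones form. The calculation also reports that on average the four forming and breaking bonds stand at 48% of their change in bond order, with a synchronicity of 0.68 at the transition state. As to the place of the saddle point between the two ends, the blind forecast that the transition state would be central holds: this is a central transition state.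

The oxygen's charge can be followed as well: O2 goes from a charge of -0.41 e on O2 at the reactant end of the path to a charge of -0.71 e on O2 at the transition state.

What remains is the energy, and for that another convention: energies are given in electronic energy at ωB97M-V/def2-TZVP//B3LYP-D3(BJ)/def2-SVP in the gas phase, unless something else is named, and a barrier is counted from the minimum at the reactant end of the path. Between the two minima lies a -2.1 kcal/mol reaction energy in electronic energy between the minima at the two ends of the path at ωB97M-V/def2-TZVP//B3LYP-D3(BJ)/def2-SVP in the gas phase. Two other functionals were tried on the same geometries; one yields an 81.1 kcal/mol barrier in electronic energy above the minimum at the reactant end of the path at B3LYP-D3(BJ)/def2-SVP in the gas phase. The other yields an 87.7 kcal/mol barrier in electronic energy above the minimum at the reactant end of the path at M06-2X/def2-TZVP//B3LYP-D3(BJ)/def2-SVP in the gas phase. The climb that counts for the comparison is an 84.9 kcal/mol barrier in electronic energy above the minimum at the reactant end of the path at ωB97M-V/def2-TZVP//B3LYP-D3(BJ)/def2-SVP in the gas phase. Concerning this height, the blind forecast of 48.0 kcal/mol for the barrier in electronic energy above the minimum at the reactant end of the path at ωB97M-V/def2-TZVP//B3LYP-D3(BJ)/def2-SVP in the gas phase lies 36.9 kcal/mol under the calculated value.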